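`C1CC1[N+:9]([BH3-:6])=[CH2:7]`

Note to self, start from the drawing. N9 carries three groups: a cyclopropyl ring through one of its carbons, the methylene end C7 by a double bond, and B6, a boron with three hydrogens, H6 among them. N9 has a formal plus charge and B6 a formal minus charge. C7 holds two hydrogens besides N9. The reaction as drawn is `C1CC1[N+:9]([BH3-:6])=[CH2:7]>>C1CC1[N:9]([BH2:6])[CH3:7]`. As drawn, from left to right, this step is a hydride shift from boron to carbon in the Lewis adduct of a borane and an imine. The step starts from the Lewis adduct of the borane and the imine, and the B-N bond stays; the saddle point and the path are computed here for that adduct alone, in the gas phase. Two drawn changes meet at H6: the B6-H6 bond breaks and the H6-C7 bond forms. In the same step, C7-N9 drops to a single bond. In the product, C7 bears three hydrogens as a methyl group on N9, B6 bears two hydrogens, and both formal charges are gone. Measured from the reactant at its lowest located minimum, the two barriers share one level, B3LYP-D3(BJ)/def2-SVP in the gas phase, which also gave geometries and harmonic frequencies; in this class one molecule passes through the saddle point. To the electronic barrier is added the change in zero-point energy, the energy that a molecule's vibrations keep even at absolute zero. For this step the calculation gives 31.1 kcal/mol in electronic energy and 29.5 kcal/mol with zero-point energy: its correction is -1.6 kcal/mol. 108 steps counted for the class: a median correction of -1.4 kcal/mol, four in five between -1.7 kcal/mol and -0.9 kcal/mol; this step's correction lies inside that range. Once 1.4 kcal/mol was taken off, the electronic barrier came within the margin, 0.5 kcal/mol, of the barrier with zero-point energy in at least four of five counted steps; estimate a further step likewise. Checked on this step itself: 29.7 kcal/mol from the rule, 29.5 kcal/mol from the calculation, a distance of 0.2 kcal/mol, inside the margin.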